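`N#C[C@H:7]1[C:4](=O)[CH:2]=[C:9]1c1ccccn1`

Take the left-hand structure and ask what sits where, because everything you can say about this reaction starts there. The molecule is built on a four-membered ring of carbon atoms. C4 is the ketone carbon and carries the oxygen. Its neighbour C7 is a tetrahedral ring carbon that bears a cyano group and one hydrogen. On its other side C7 is bonded to C9, and C9 bears a pyridyl group, attached through the ring carbon next to the pyridine nitrogen. The ring double bond joins C9 to C2, and C2, with one hydrogen of its own, closes the ring back to C4. Now put the two sides next to each other: `N#C[C@H:7]1[C:4](=O)[CH:2]=[C:9]1c1ccccn1>>N#C/[CH:7]=[C:9](/c1ccccn1)[CH:2]=[C:4]=O`.

The step drawn here, read from left to right, is an electrocyclic ring opening of a cyclobutenone to a vinylketene.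

Which bonds change? Go through the drawing atom by atom and check each one yourself. C4-C7 breaks. C4-C2 rises to a double bond. C9-C7 rises to a double bond as well. C2-C9 drops to a single bond. So all four ring bonds are involved and the ring is gone: the right-hand structure is an open chain that runs from the cyano group through C7, C9 and C2 to C4 and its oxygen. Notice what stays put: the cyano group remains on C7, the pyridyl group remains on C9, and the oxygen remains on C4.

You have only these drawings so far, so what would you guess from them? A forecaster who saw just the structures went about it like this. The forecaster reasoned that the cyano group should ease the opening by stabilising the partial negative character developing at its carbon. It also expected the pyridyl group to stabilise the forming diene. From these effects it guessed a figure for the barrier. The forecaster argued that the ring bond must lengthen before the orbitals reorganise, so the transition state should be central. It expected a single concerted stage, with one saddle point and no intermediate.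

Now walk along the path, and take two conventions with you. The level is B3LYP-D3(BJ)/def2-SVP in the gas phase and the energies are given in electronic energy, unless something else is named; a barrier is counted from the minimum at the reactant end of the path. By bond order is meant the Wiberg bond order in the IAO basis.

Keep your eye on C4-C7 and take a point near the start of the bond changes. At 6% of the stretch of the path in which the bonds change the electronic energy at B3LYP-D3(BJ)/def2-SVP in the gas phase is 9.0 kcal/mol above the minimum at the reactant end of the path, with C4-C7 at 1.69 Å (bond order 0.79).

Now move on to the top of the barrier. Where along that stretch does it lie? The transition state comes at 55% of the stretch of the path in which the bonds change. On the place of the saddle point, the blind forecast that the transition state would be central holds: judged by how far the bond changes have come, the transition state is central. And how many stages does the path have? The forecast that the path would run in one stage holds: the path has a single stage.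

How high is the saddle point? The calculation gives a barrier of 21.8 kcal/mol in electronic energy above the minimum at the reactant end of the path at B3LYP-D3(BJ)/def2-SVP in the gas phase. Beside it stands a barrier of 25.0 kcal/mol in electronic energy above the minimum at the reactant end of the path at ωB97M-V/def2-TZVP//B3LYP-D3(BJ)/def2-SVP in the gas phase. The blind forecast of 25.0 kcal/mol for the barrier in electronic energy above the minimum at the reactant end of the path at B3LYP-D3(BJ)/def2-SVP in the gas phase was 3.2 kcal/mol too high.

Now go on past the saddle point and look once again at the ring bond that is breaking, the one between C4 and C7. At 98% of the stretch of the path in which the bonds change the electronic energy at B3LYP-D3(BJ)/def2-SVP in the gas phase is 11.0 kcal/mol above the minimum at the reactant end of the path, with C4-C7 at 2.53 Å (bond order 0.10). The point at 98% of that stretch is not the path's end: its energy stands 18.6 kcal/mol above the minimum at the product end of the path. The step has a -7.6 kcal/mol reaction energy in electronic energy between the minima at the two ends of the path at B3LYP-D3(BJ)/def2-SVP in the gas phase.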